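How high is the barrier when an aromatic ring turns against its neighbour in these two molecules? The answer starts at the drawings. Molecule A, `COc1nc(C(C)(C)C)nc2c1c[c:10](-[c:2]1ccc(Cl)c[cH:8]1)[c:6](-[c:5]1[c:1]([Cl:7])ccc[cH:3]1)[n:4]2`, has a pyridine ring fused to a pyrimidine ring; the pyridine ring holds a chlorophenyl ring at C6 through the bond C5-C6, and a second chlorophenyl ring sits on C10 through the bond C10-C2. Molecule B, `Cc1c(C(=O)NC2CCCC2)[n:12][n:13](-[c:18]2[cH:16]cc(Cl)c[c:17]2Cl)[c:15]1-[n:14]1cccc1`, has a five-membered pyrazole ring that holds a dichlorophenyl ring at N13 through the bond N13-C18, and a five-membered pyrrole ring sits on C15 through its nitrogen N14.

A neural network potential named OrbMol v2 provided the energies and coordinates. Both axes are alike in outline: each has a chlorine-bearing benzene ring at one end and a nitrogen-containing aromatic ring at the other. The step, each time, is the passage of two joined aromatic rings through a common plane. They part at the axis itself, which runs from carbon to carbon between two six-membered rings in molecule A, and from nitrogen to carbon between a five-membered and a six-membered ring in molecule B. The molecules differ in more than the groups beside the axis. Away from the axis, molecule A carries a methoxy group and a tertiary butyl group on its pyrimidine ring, while molecule B carries a methyl group and a cyclopentyl amide on its pyrazole ring. One transition state was computed per molecule, and others may exist. To estimate a barrier from a drawing, list the four atoms beside the axis, pair them across it as the rings pass, and note what each atom carries.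

Of the four atoms beside the axis of molecule A, C3 bears a hydrogen, C1 bears a chlorine, N4 is bare and C10 bears an aryl ring. At the top C1 of molecule A faces N4 and C3 faces C10. At the top the twist about C5-C6 of molecule A comes to 0°; it is about 70° at the outset and about 70° at the finish. On the edge where C1 of molecule A faces N4, the closest contact at the top is Cl7···N4 at 2.79 Å, and where C3 of molecule A passes C10, H3···C2 closes to 2.14 Å at the top. C5-C6 of molecule A moves from 1.49 Å through 1.51 Å at the top to 1.49 Å. A turn about C10-C2 of molecule A comes with the motion. Gas-phase electronic energy is meant, measured from the first minimum. The calculation yields a 13.8 kcal/mol barrier for molecule A. One starting conformer of each molecule was followed. End minus start of molecule A is 0.0 kcal/mol, too little to call one the lower. The potential stands in for ωB97M-V in def2-TZVPD.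

Molecule B follows the same plan, with the pyrazole ring now at one end of the axis. Around N13-C18 of molecule B, C15 bears an aryl ring, N12 is bare, C17 bears a chlorine and C16 bears a hydrogen. At the top C15 of molecule B faces C16 and N12 faces C17, and where C15 of molecule B passes C16, N14···H16 closes to 2.16 Å at the top. The twist of one ring against the other of molecule B moves from about 70° through 0° at the top to about 75°. The group joined through C15-N14 of molecule B turns as well. The same reading yields a barrier of 7.9 kcal/mol for molecule B, and the end of molecule B lies at 0.1 kcal/mol against the start, which counts as level. From molecule B to molecule A the barrier goes up by 5.9 kcal/mol.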